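Student: For `C1COC([C@H:1]2[CH:6]=[N:8][CH2:7]2)O1>>C1COC(/[CH:1]=[CH:6]\[N:8]=[CH2:7])O1`, how far does the barrier differ from one level of theory to the next?

Tutor: Let us start with the bonds. No pair of atoms gets a new bond here. C1-C7 breaks, C1-C6 rises to a double bond, N8-C7 rises to a double bond, and C6-N8 drops to a single bond. On the left, C1, C6, N8 and C7 make a four-membered ring, and C1 carries a five-membered ring with two oxygens. On the right, that five-membered ring is still there, and the four atoms form an open chain. As drawn, from left to right, this step is a four-electron ring opening of a 1-azetine.

The saddle point and the minima on both sides were optimised at B3LYP-D3(BJ)/def2-SVP, and every other level is a single point on those geometries. What does going to each of those levels do to the barrier? Where does each barrier then stand? And what becomes of the reaction energy? One convention comes ahead of any energy: barriers are counted from the reactant at its lowest located minimum; unless something else is named they are given in electronic energy, in the gas phase, at B3LYP-D3(BJ)/def2-SVP.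

Let us go through the other levels one at a time. In electronic energy in the gas phase, the change from B3LYP-D3(BJ)/def2-SVP to B3LYP/6-31G(d)//B3LYP-D3(BJ)/def2-SVP moves the barrier, counted from the reactant at its lowest located minimum, by 0.1 kcal/mol, which counts as about the same. The next two levels share a basis set, so they belong side by side. In electronic energy in the gas phase, the change from B3LYP-D3(BJ)/def2-SVP to M06-2X/6-311+G(d,p)//B3LYP-D3(BJ)/def2-SVP raises the barrier, counted from the reactant at its lowest located minimum, by 2.0 kcal/mol. In electronic energy in the gas phase, the change from B3LYP-D3(BJ)/def2-SVP to ωB97X-D/6-311+G(d,p)//B3LYP-D3(BJ)/def2-SVP raises the barrier, counted from the reactant at its lowest located minimum, by 3.5 kcal/mol. One level remains, with a basis set of its own. In electronic energy in the gas phase, the change from B3LYP-D3(BJ)/def2-SVP to ωB97M-V/def2-TZVP//B3LYP-D3(BJ)/def2-SVP raises the barrier, counted from the reactant at its lowest located minimum, by 2.0 kcal/mol.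

Now the barriers themselves, in the same order. Our starting point is a 35.5 kcal/mol barrier in electronic energy above the reactant at its lowest located minimum at B3LYP-D3(BJ)/def2-SVP in the gas phase. Beside it stands a 35.4 kcal/mol barrier in electronic energy above the reactant at its lowest located minimum at B3LYP/6-31G(d)//B3LYP-D3(BJ)/def2-SVP in the gas phase. The pair with the shared basis set begins with a 37.5 kcal/mol barrier in electronic energy above the reactant at its lowest located minimum at M06-2X/6-311+G(d,p)//B3LYP-D3(BJ)/def2-SVP in the gas phase. Its partner has a 39.0 kcal/mol barrier in electronic energy above the reactant at its lowest located minimum at ωB97X-D/6-311+G(d,p)//B3LYP-D3(BJ)/def2-SVP in the gas phase. The row closes with a 37.5 kcal/mol barrier in electronic energy above the reactant at its lowest located minimum at ωB97M-V/def2-TZVP//B3LYP-D3(BJ)/def2-SVP in the gas phase.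

That leaves the two ends of the step, the ring `C1=NC[C@H]1C1OCCO1` and the chain `C=N/C=C\C1OCCO1`. How do they compare at each level? The geometry's own level comes with a reaction energy in electronic energy between the separate, relaxed molecules of the two sides at B3LYP-D3(BJ)/def2-SVP in the gas phase that comes to -7.1 kcal/mol. Next to it the calculation has a reaction energy in electronic energy between the separate, relaxed molecules of the two sides at B3LYP/6-31G(d)//B3LYP-D3(BJ)/def2-SVP in the gas phase that comes to -7.2 kcal/mol. The shared basis set brings a reaction energy in electronic energy between the separate, relaxed molecules of the two sides at M06-2X/6-311+G(d,p)//B3LYP-D3(BJ)/def2-SVP in the gas phase that comes to -3.4 kcal/mol. With it also stands a reaction energy in electronic energy between the separate, relaxed molecules of the two sides at ωB97X-D/6-311+G(d,p)//B3LYP-D3(BJ)/def2-SVP in the gas phase that comes to -1.9 kcal/mol. The remaining level closes the row with a reaction energy in electronic energy between the separate, relaxed molecules of the two sides at ωB97M-V/def2-TZVP//B3LYP-D3(BJ)/def2-SVP in the gas phase that comes to -2.4 kcal/mol.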